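The first reaction is `C[C:3](O[CH2:8]N)=[C:4](N)[NH2:10]>>[H]/[N:10]=[C:4](\N)[C:3]1(C)O[CH:8]1N.[H][H]`, and the second reaction is `O=[C:9]1[CH2:7][C:14](=O)C(O)C[CH2:12]1>>O=[C:14]1C(O)C[CH2:12]1.O=[C:9]=[CH2:7]`. Which of the two, the loss of dihydrogen that closes an oxirane on an open-chain amino compound or the release of ketene from a six-membered diketone, has the higher free-energy barrier, and how far apart do the two lie in electronic energy?

The first reaction starts from an open chain, `C[C:3](O[CH2:8]N)=[C:4](N)[NH2:10]`, with no ring anywhere in it. The spine of this molecule is a carbon-carbon double bond between C3 and C4. C3 carries a methyl group and an oxygen atom; C4 carries two amino groups, and the nitrogen of one of them is N10. The double bond therefore has four substituents and no hydrogen of its own. The oxygen on C3 is an ether oxygen: it leads on to C8, a carbon with an amino group and two hydrogens, one of which is H8. N10 has two hydrogens as well, one of which is H10. The hydrogens of the reactant can be counted off the drawing: three on the methyl group, two on C8 and two on each of the three nitrogens. Four carbons, three nitrogens and one oxygen make up its heavy atoms.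

The drawing then fixes what has to change. C8-H8 breaks and N10-H10 breaks, which sets H8 and H10 free from two different atoms. H10-H8 forms, and the two hydrogens leave as one molecule, `[H][H]`. C8-C3 forms, which joins two carbons that the reactant links through the oxygen alone. C3-C4 drops to a single bond and C4-N10 rises to a double bond. Counted as drawn, two bonds form, two break and two others change their order. These six bonds run round a closed loop, from H8 to C8, C8 to C3, C3 to C4, C4 to N10, N10 to H10 and H10 back to H8, and the reacting atoms at the transition state form a ring of those six atoms. The oxygen stands outside that loop. The other product, `[H]/[N:10]=[C:4](\N)[C:3]1(C)O[CH:8]1N`, is an oxirane: C3, C8 and the oxygen make a three-membered ring. C3 still has its methyl group and now bears C4 as a substituent. C8 has its amino group and one remaining hydrogen. C4 has become the carbon of an amidine group, with one amino group and a double bond to N10, and N10 has one hydrogen left. What is there at the end that was not there at the start is a ring, a carbon-nitrogen double bond and a molecule of dihydrogen; what has gone is the carbon-carbon double bond.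

The second reaction starts from a ring, `O=[C:9]1[CH2:7][C:14](=O)C(O)C[CH2:12]1`, with six carbon atoms and no other atom in the ring. Going round it, the ring atoms are C9, C7, C14, a carbon that bears a hydroxyl group, an unlabelled methylene carbon, C12, and back to C9. C9 and C14 are both ketone carbons, and C7 is the methylene group between them. The hydroxyl-bearing carbon stands next to C14, and C12 is a methylene group next to C9. The hydrogens of this reactant sit two on C7, two on C12, two on the unlabelled methylene carbon, one on the hydroxyl-bearing carbon and one on the hydroxyl oxygen. Six carbons and three oxygens make up its heavy atoms.

Here the drawing asks for a cut at two places. C7-C14 breaks and C12-C9 breaks, and the two-carbon unit made of C7 and C9 leaves the ring. C7-C9 rises to a double bond, and that unit departs as ketene, `O=[C:9]=[CH2:7]`, with C9 still bonded to its ketone oxygen and C7 still bearing its two hydrogens. C12-C14 forms, which closes the four remaining ring carbons into a new ring, `O=[C:14]1C(O)C[CH2:12]1`. That product is a four-membered ketone: C14 keeps its carbonyl oxygen, the hydroxyl group stands on the carbon next to C14, and C12 is now bonded to C14. Counted as drawn, one bond forms, two break and one changes its order. These four bonds run round a closed loop, from C7 to C9, C9 to C12, C12 to C14 and C14 back to C7, and the reacting atoms at the transition state form a ring of four atoms. Every atom in that loop is a carbon.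

Read side by side, the two drawings share a few features. Each reaction starts from one molecule and ends as two. Each closes a new ring in one of its products: the oxirane in the first reaction, the cyclic hydroxy ketone in the second. Each also turns a drawn single bond into a double bond. The contrasts are plain too. The first reaction opens from a chain, the second from a ring. The first reaction has three amino groups and one ether oxygen, while the second has two ketone groups and a hydroxyl group. The small molecule set free is dihydrogen in the first reaction and ketene in the second. The loop of changing bonds has six atoms, two of them hydrogens, in the first reaction and four carbons in the second. Put in terms of the atoms that change their bonds, in the first reaction a hydrogen is among the atoms whose bonds form or break, in the second reaction none is; both start from one molecule and end as more than one; the two are paired because their electronic barriers lie within 5.0 kcal/mol, their heavy atoms within three, they share no molecule and are not of one class.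

The level is ωB97M-V/def2-TZVP on geometries from B3LYP-D3(BJ)/def2-SVP in the gas phase throughout; each barrier is counted from the minimum at the reactant end of the path. Zero-point and thermal terms come from a frequency calculation at B3LYP-D3(BJ)/def2-SVP, at 298.15 K. For the first reaction, in kcal/mol: 93.8 in electronic energy, 86.7 with zero-point energy, 86.5 as an enthalpy, 87.4 as a free energy (harmonic, 1 atm), 87.0 as a free energy (low modes after Grimme, 1 M). From electronic energy to free energy, the second reaction's barrier in kcal/mol reads 93.2 (electronic energy), 89.4 (zero-point energy added), 89.7 (enthalpy), 89.4 (free energy, harmonic, 1 atm), 89.2 (free energy, low modes after Grimme, 1 M). Moving the standard state from 1 atm to 1 M leaves both free-energy barriers as they are: in each reaction one species goes in and one saddle point comes out. The low modes' treatment after Grimme moves the first reaction's barrier by -0.4 and the second's by -0.2 kcal/mol in the last step, apart from the standard state.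

In electronic energy the two barriers lie within 1.0 kcal/mol of each other; in free energy (low modes after Grimme, 1 M) the second reaction's is the higher by 2.2 kcal/mol. Zero-point energy changes the first reaction's barrier less the second's by -3.3, the step to enthalpy by -0.5, the step to free energy by +1.2 and the last step by -0.2 kcal/mol: -2.8 kcal/mol in all, from +0.6 kcal/mol in electronic energy to -2.2 kcal/mol in free energy (low modes after Grimme, 1 M); a plus raises the first reaction's barrier against the second's. No other step moves the gap as far as zero-point energy does; that step leads in 81 of every 100 pairs of this kind (a hydrogen at the changing bonds in one reaction alone; both from one molecule to more than one) drawn as this one is, computed alike, in which one step leads at all; what zero-point energy gives, the step to free energy takes back in part. Zero-point energy shifts the first reaction's barrier by -7.1 and the second reaction's by -3.8 kcal/mol; 3.3 kcal/mol lies between the two steps, and the lower one is the first reaction's. C8-H8 sits on the carbon that carries the ether oxygen and an amino group in the open-chain reactant. Across both drawings, the first reaction has eleven modes above 2,500 cm-1 in the reactant and nine at the saddle point; the second has eight and eight; in both the first count equals the number of bonds to hydrogen atoms; in the first reaction two bonds to hydrogen break, C8-H8 and N10-H10, and two such modes are missing at the saddle point; in the second reaction none breaks and none is missing. Over the stretches of the bonds to hydrogen and over everything else, of the two zero-point steps the modes above 2,500 cm-1 give -9.2 in the first reaction and 0.0 kcal/mol in the second, 9.2 kcal/mol apart, the lower in the first reaction; all other modes together give +2.1 in the first and -3.8 kcal/mol in the second. For the dihydrogen-forming reaction beside the ketene-forming one, as in 82 of 100 pairs of this kind, the reaction with a hydrogen among the atoms whose bonds form or break has the lower zero-point step; this share is counted over all pairs of the kind, and asks only which zero-point step is the lower. The modes above 2,500 cm-1 are the stretches of the bonds to hydrogen; in the first reaction the two bonds to hydrogen that break have no such stretch at the saddle point, and these stretches' zero-point energy comes off the barrier; all other modes together take back 5.9 kcal/mol of the 9.2 kcal/mol that the modes above 2,500 cm-1 put between the two zero-point steps.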